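`N#CC[N:3]=[N+:5]=[N-:4].C/[CH:2]=[CH:8]/C1CCC1`

Notes on this one, for later. Five atoms make up the ring in which the bonds change: N3, N5 and N4 from the azide, C2 and C8 from the alkene. The reaction as drawn: `N#CC[N:3]=[N+:5]=[N-:4].C/[CH:2]=[CH:8]/C1CCC1>>C[C@@H:2]1[N:4]=[N:5][N:3](CC#N)[C@H:8]1C1CCC1`. As drawn, from left to right, this step is a 1,3-dipolar cycloaddition of an azide to an alkene.

Reading the azide along its chain: N3 carries the methylene group that bears the cyano group, N5 sits in the middle with the formal plus charge, and N4 stands at the end with the formal minus charge. On the alkene, C2 carries a methyl group and C8 carries a cyclobutyl group, and each of the two also has one hydrogen. Two bonds form, N3-C8 and N4-C2. Drawn that way, the methyl-bearing carbon ends up beside N4 and the cyclobutyl-bearing carbon beside N3, with the cyano group still out on its methylene at N3. N3-N5 drops to a single bond and C8-C2 drops to a single bond. The drawn product holds a ring of five atoms, three of them nitrogen in an unbroken row, and nothing leaves the molecule: every atom of the two partners is still there.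

Conventions for these notes: energies are given in electronic energy at B3LYP-D3(BJ)/def2-SVP in the gas phase and a barrier is counted from the complex of the two partners, unless something else is named. By bond order is meant the Wiberg bond order in the IAO basis.

Three things to find along the path: where the transition state lies, how high it stands, and how far the forming bonds have come there. Walking from the reactant end, the atom pairs to watch are N3 with C8 and N4 with C2. At 3% of the stretch of the path in which the bonds change, the electronic energy at B3LYP-D3(BJ)/def2-SVP in the gas phase is 9.0 kcal/mol above the complex of the two partners, with N3-C8 at 2.55 Å (bond order 0.06), N4-C2 at 2.58 Å (0.06).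

Where does the transition state lie? The transition state lies at 42% of the stretch of the path in which the bonds change. How high does it stand? The calculation finds a barrier that comes to 16.2 kcal/mol in electronic energy above the complex of the two partners at B3LYP-D3(BJ)/def2-SVP in the gas phase. Beside it stands a barrier that comes to 21.7 kcal/mol in electronic energy above the complex of the two partners at ωB97M-V/def2-TZVP//B3LYP-D3(BJ)/def2-SVP in the gas phase. How far have the two forming bonds come at the transition state? Early or late is judged here by the bond orders: on average the two forming bonds have come 33% of their way at the transition state (early under 40%, late over 60%), which makes it early; the place on the way, in per cent of the stretch, is a second measure. The path runs in one stage.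

Past the transition state, N3-C8 and N4-C2 are the bonds to look at again. At 77% of the stretch of the path in which the bonds change, the electronic energy at B3LYP-D3(BJ)/def2-SVP in the gas phase is 2.4 kcal/mol above the complex of the two partners, with N3-C8 at 1.90 Å (bond order 0.67), N4-C2 at 1.67 Å (0.83). The point at 77% of that stretch is not the path's end: its energy stands 29.1 kcal/mol above the minimum at the product end of the path. For the step as a whole, the calculation gives a reaction energy that comes to -26.7 kcal/mol in electronic energy between the minima at the two ends of the path at B3LYP-D3(BJ)/def2-SVP in the gas phase.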